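What happens in this step, `c1[c:3]c(OC[CH:5]=[CH2:1])c(c(n1)Oc1ccc(c(C)c1)-c1c(ncc2n1ccn2)C)C>>c1(C)cc(ccc1-c1n2c(cnc1C)ncc2)Oc1nc[c:3]2c(OC[C@@H:5]2[CH2:1])c1C`, and how high is its barrier?

C5-C3 has to form, and it is the one new bond in the drawing. No bond breaks as drawn, while C1-C5 turns into a single bond. Now look at what sits around these atoms. C3 belongs to the ring that holds the nitrogen, and it is drawn with an open valence and no hydrogen. The ring carbon next to C3 bears the oxygen of the allyl group. C5 is the inner alkene carbon, bonded to the methylene group on that oxygen, and C1 is the methylene end. In the product, C1 carries the open valence, and C5 is a ring atom.

As drawn, the step is a five-membered ring closure by an aryl radical on an allyl group.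

So two questions come up about the geometry. How far apart are C5 and C3 at the saddle, and how does the alkene bond look there? The computed saddle point has C5-C3 measuring 2.32 Å in the transition structure and C1-C5 at 1.34 Å in the transition state. Beside these stand C1-C5 at 1.32 Å at the reactant end of the path, C1-C5 at 1.48 Å at the end of the path and C5-C3 at 1.52 Å at the path's end.

Now to your question about the height, and for the energies, the measure is gas-phase electronic energy, from the reactant-side minimum. The origin of both geometries and energies is OrbMol v2, a neural network potential. The ring closure has a barrier that comes to 2.5 kcal/mol. And where does the step finish? The calculation finds a reaction energy that comes to -35.5 kcal/mol from the first minimum to the last. The barrier rests on a single starting conformer. The potential stands in for ωB97M-V with def2-TZVPD.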